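Question: how high is the barrier of the step `C[C:2](N)=[C:3](C)C.C[C:5](=O)[NH2:1]>>C[C:5](=O)[C:3](C)(C)[C:2](C)(N)[NH2:1]` at each of four levels of theory, all on one set of optimised structures, and what shift separates each level from the level of those structures?

Answer: at the saddle point the reacting atoms form a ring of four atoms, C5, N1, C2 and C3. Reading the two sides of the equation, C5 starts out bonded to its oxygen, its methyl group and the amino nitrogen N1, while C2 and C3 are the two ends of a carbon-carbon double bond. C2 carries a methyl group and an amino group, and C3 carries two methyl groups. In the product, C5-N1 is lost, C5-C3 and N1-C2 are new bonds, and C2-C3 drops to a single bond. C2 then bears two amino groups, and C3 bears the acyl carbon C5.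

The saddle point and the minima on both sides were optimised at B3LYP-D3(BJ)/def2-SVP, and every other level is a single point on those structures. Barriers are counted from the separated molecules; unless something else is named they are given in electronic energy, in the gas phase, at B3LYP-D3(BJ)/def2-SVP. The step starts from two separate molecules and passes through this ring, and for that climb the calculation arrives at a barrier of 41.0 kcal/mol in electronic energy above the separated molecules at B3LYP-D3(BJ)/def2-SVP in the gas phase.

What happens when the dispersion term is left off and the basis set stays? This single point yields a barrier of 50.8 kcal/mol in electronic energy above the separated molecules at B3LYP/def2-SVP//B3LYP-D3(BJ)/def2-SVP in the gas phase. In terms of the shift, at B3LYP-D3(BJ)/def2-SVP, in electronic energy, the D3(BJ) dispersion term lowers the barrier, counted from the separated molecules, by 9.8 kcal/mol.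

The remaining two levels each bring another functional and another basis set. The first of them, a single point on the same structures, comes to a barrier of 44.8 kcal/mol in electronic energy above the separated molecules at M06-2X/def2-TZVP//B3LYP-D3(BJ)/def2-SVP in the gas phase. Set beside the geometry's own level, in electronic energy in the gas phase, the change from B3LYP-D3(BJ)/def2-SVP to M06-2X/def2-TZVP//B3LYP-D3(BJ)/def2-SVP raises the barrier, counted from the separated molecules, by 3.8 kcal/mol.

The last level gives a barrier of 43.1 kcal/mol in electronic energy above the separated molecules at ωB97M-V/def2-TZVP//B3LYP-D3(BJ)/def2-SVP in the gas phase. Its shift is the final part of the answer: in electronic energy in the gas phase, the change from B3LYP-D3(BJ)/def2-SVP to ωB97M-V/def2-TZVP//B3LYP-D3(BJ)/def2-SVP raises the barrier, counted from the separated molecules, by 2.1 kcal/mol.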